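The forecaster could see the structures of the substrate and the bromoethane, along with the two bonds that change. It could see no number of the calculation.

The reaction as drawn is `C[N:4]1C/C(=C\CO)[C@H](CC1)C(c1cc2ccccc2[nH]1)=C.C[CH2:2][Br:7]>>C=C(c1cc2ccccc2[nH]1)[C@H]1CC[N@@+:4](C)([CH2:2]C)C/C1=C\CO.[Br-:7]`. In kind, the step is a halide displacement at carbon by a tertiary amine.

Which bonds change, and what do the two sides look like? In the reactants, N4 is a neutral ring nitrogen bearing a methyl group, and C2 carries Br7 and a methyl group. The N4-C2 bond forms and the C2-Br7 bond breaks. In the products, N4 bears a positive formal charge and Br7 is a bromide anion.

How high should the barrier be? The forecaster reasoned that two neutral partners forming an ion pair would carry heavy charge separation at the saddle point. That should raise the barrier. The forecaster thought that the groups around N4 and the methyl group on C2 would raise it further. Some relief was expected from the substrate itself. The hydroxyl group or the indole nitrogen-hydrogen might reach toward the departing bromide and ease the growing negative charge. The forecaster judged that this would pull the barrier down compared with a simple trialkylamine.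

What should the transition state look like? The forecaster pictured it as close to an ion pair. It expected the bond to bromine to be strongly stretched and the bond to nitrogen to be fairly short.

Now the height of the climb. OrbMol v2 (a neural network potential) yielded the geometries and energies. Gas-phase free energy (1 atm, 298 K, low modes after Grimme) is meant, counted from the complex of both partners, unless noted. For this step the calculation arrives at a 28.7 kcal/mol barrier. The blind forecast of 25.0 kcal/mol for the barrier lies 3.7 kcal/mol under the calculated value. The path was followed from one initial conformer.

What is the arrangement around C2? The computed structure shows N4-C2-Br7 at 161° at the saddle point.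

Next come the two changing bonds. GFN2-xTB provided both the charges and the Wiberg bond orders. The computation shows a bond order of 0.35 for N4-C2 at the saddle point and a bond order of 0.53 for C2-Br7.

What of the new bond? The computed structures have N4-C2 at 1.51 Å at the path's end, and N4-C2 measuring 1.99 Å at the saddle. The guess of 2.05 Å for N4-C2 is 0.06 Å longer than the calculated value.

And the bond to bromine? Here the structures show C2-Br7 at 1.96 Å at the reactant end of the path, and C2-Br7 measuring 2.52 Å in the transition state. The forecast of 2.52 Å for C2-Br7 is exactly the calculated value. The potential aims to copy ωB97M-V in def2-TZVPD.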